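In `O=[C:4]=[CH:9]Cl`, C9 carries a chlorine atom and a hydrogen and is doubly bonded to C4, and C4 is doubly bonded to an oxygen atom of its own. In `[O:2]=[CH:8]C1CCC1`, the aldehyde carbon C8 carries a hydrogen and a ring of four carbons and is doubly bonded to O2. The product `O=[C:4]1[O:2][C@H:8](C2CCC2)[C@H:9]1Cl` contains a four-membered ring made of C4, C9, C8 and O2, with the chlorine atom on C9 and the ring of four carbons on C8. Two bonds form in this step: C9-C8 and C4-O2. C9-C4 drops to a single bond. C8-O2 drops to a single bond as well. The saddle point of the step and the minima on both sides were optimised at B3LYP-D3(BJ)/def2-SVP, and every other level named here is a single point on those geometries. How high is the barrier at the level of the geometries, how much energy does the step release, and how far do these two numbers differ from level to level?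

What follows is electronic energy at B3LYP-D3(BJ)/def2-SVP in the gas phase wherever nothing else is named, with each barrier counted from the separated molecules. For this step the calculation finds a barrier in electronic energy above the separated molecules at B3LYP-D3(BJ)/def2-SVP in the gas phase that comes to 10.9 kcal/mol. Beside it stands a reaction energy in electronic energy between the separate, relaxed molecules of the two sides at B3LYP-D3(BJ)/def2-SVP in the gas phase that comes to -39.0 kcal/mol.

What do the other levels give, taken one functional after another? The step has a barrier in electronic energy above the separated molecules at PBE0-D3(BJ)/def2-TZVP//B3LYP-D3(BJ)/def2-SVP in the gas phase that comes to 10.0 kcal/mol. Its companion is a reaction energy in electronic energy between the separate, relaxed molecules of the two sides at PBE0-D3(BJ)/def2-TZVP//B3LYP-D3(BJ)/def2-SVP in the gas phase that comes to -42.4 kcal/mol. Going from B3LYP-D3(BJ)/def2-SVP to PBE0-D3(BJ)/def2-TZVP//B3LYP-D3(BJ)/def2-SVP, in electronic energy in the gas phase, moves the barrier, counted from the separated molecules, by 0.9 kcal/mol, which counts as about the same.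

Another functional comes in next. Here the calculation arrives at a barrier in electronic energy above the separated molecules at ωB97M-V/def2-TZVP//B3LYP-D3(BJ)/def2-SVP in the gas phase that comes to 15.6 kcal/mol. Beside that barrier stands a reaction energy in electronic energy between the separate, relaxed molecules of the two sides at ωB97M-V/def2-TZVP//B3LYP-D3(BJ)/def2-SVP in the gas phase that comes to -39.5 kcal/mol. Going from B3LYP-D3(BJ)/def2-SVP to ωB97M-V/def2-TZVP//B3LYP-D3(BJ)/def2-SVP, in electronic energy in the gas phase, raises the barrier, counted from the separated molecules, by 4.7 kcal/mol.

The three remaining levels share one functional and differ in basis set. The first of them yields a barrier in electronic energy above the separated molecules at ωB97X-D/def2-SVP//B3LYP-D3(BJ)/def2-SVP in the gas phase that comes to 14.7 kcal/mol, and with it comes a reaction energy in electronic energy between the separate, relaxed molecules of the two sides at ωB97X-D/def2-SVP//B3LYP-D3(BJ)/def2-SVP in the gas phase that comes to -44.1 kcal/mol. Going from B3LYP-D3(BJ)/def2-SVP to ωB97X-D/def2-SVP//B3LYP-D3(BJ)/def2-SVP, in electronic energy in the gas phase, raises the barrier, counted from the separated molecules, by 3.8 kcal/mol.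

What comes out for the second basis set? The step now has a barrier in electronic energy above the separated molecules at ωB97X-D/def2-TZVP//B3LYP-D3(BJ)/def2-SVP in the gas phase that comes to 16.7 kcal/mol, paired with a reaction energy in electronic energy between the separate, relaxed molecules of the two sides at ωB97X-D/def2-TZVP//B3LYP-D3(BJ)/def2-SVP in the gas phase that comes to -38.3 kcal/mol. Going from B3LYP-D3(BJ)/def2-SVP to ωB97X-D/def2-TZVP//B3LYP-D3(BJ)/def2-SVP, in electronic energy in the gas phase, raises the barrier, counted from the separated molecules, by 5.8 kcal/mol.

The third basis set remains. With it the calculation gives a barrier in electronic energy above the separated molecules at ωB97X-D/6-311+G(d,p)//B3LYP-D3(BJ)/def2-SVP in the gas phase that comes to 16.4 kcal/mol, paired with a reaction energy in electronic energy between the separate, relaxed molecules of the two sides at ωB97X-D/6-311+G(d,p)//B3LYP-D3(BJ)/def2-SVP in the gas phase that comes to -39.5 kcal/mol. Going from B3LYP-D3(BJ)/def2-SVP to ωB97X-D/6-311+G(d,p)//B3LYP-D3(BJ)/def2-SVP, in electronic energy in the gas phase, raises the barrier, counted from the separated molecules, by 5.5 kcal/mol.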